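Read from the drawn structures, the reactant `C[CH:4]=[N+:3]=[CH:5][N:7]([CH2-:1])[CH3:6]` carries three groups on N7: the anionic methylene C1, the methyl carbon C6, and C5, which belongs to a cumulated unit running from C5 over the formally cationic N3 to C4. C4 itself bears a hydrogen and a methyl group. In the product `C[CH:4](/[N:3]=[CH:5]\[N:7]=[CH2:1])[CH3:6]` the methyl carbon C6 stands on C4, which now carries two methyl groups and a hydrogen, and N7 holds only C1 and C5. Between the two drawings, C6-N7 breaks and C4-C6 forms. C1-N7 rises to a double bond, and C4-N3 drops to a single bond. The formal charges of the reactant are absent from the product drawing. The reacting atoms C6, N7, C5, N3 and C4 close a ring of five atoms at the saddle point.

Several questions are open. How long are the two bonds to the methyl carbon at the saddle point? Which of them has come further? What charge does the methyl carbon carry there?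

On the geometry, the calculation gives C4-C6 at 2.54 Å and C6-N7 at 2.14 Å at the transition state. For what comes next, by bond order is meant the Wiberg bond order in the IAO basis, by charge the IAO charge, at B3LYP-D3(BJ)/def2-SVP on the data set's geometries. The calculation assigns a bond order of 0.40 for C6-N7 at the transition state and a bond order of 0.28 for C4-C6. In shares of the change between the reactant and product pictures, C6-N7 has made 59% of its change in bond order, and C4-C6 has made 28% of its change in bond order. At the transition state, C6-N7 is further along than C4-C6. On where the saddle point stands between the two sides, the two forming and breaking bonds have made 44% of their change in bond order on average at the transition state, and the transition state is central.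

The flanking bonds are described by a bond order of 1.67 for C1-N7 at the transition state and a bond order of 1.52 for C4-N3. As to the charge question, the calculation places -0.45 e on C6, with -0.08 e on N7 and 0.02 e on C4.

There remains the matter of energy: how high is the barrier, and how do the two sides compare? A word on convention is needed here: what follows is electronic energy at B3LYP-D3/TZVP in the gas phase wherever nothing else is named, with each barrier counted from the reactant as the data set optimised it on its own. The energies are the RGD1 data set's own, at B3LYP-D3/TZVP; the set assigned the saddle point to this reaction with a trained classifier and reports no path followed from it at a DFT level; bond orders and charges are ours, at B3LYP-D3(BJ)/def2-SVP on the data set's geometries. For the forward step the calculation gives a barrier of 50.1 kcal/mol in electronic energy at B3LYP-D3/TZVP in the gas phase (above the reactant as the data set optimised it on its own). The comparison of the two sides comes out as a reaction energy of -25.6 kcal/mol in electronic energy at B3LYP-D3/TZVP in the gas phase (between the molecules of the two sides, each as the data set optimised it on its own). For the way back, the calculation gives a 75.7 kcal/mol reverse barrier in electronic energy at B3LYP-D3/TZVP in the gas phase (above the product as the data set optimised it on its own).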